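Which bonds have to be broken, and which have to change their order, in `COC(OC)c1cccc(-[c:8]2[n:4][s:5][c:6](=O)[o:7]2)c1>>COC(OC)c1cccc([C:8]#[N+:4][S-:5])c1.O=[C:6]=[O:7]`?

As drawn, from left to right, this step is a loss of carbon dioxide from a 1,3,4-oxathiazol-2-one to a nitrile sulfide.

C8-O7 and S5-C6 are the two bonds that break, and both belong to the five-membered ring of C8, N4, S5, C6 and O7. C8-N4 and C6-O7 remain in place and change their order. No bond forms between atoms that were apart in the reactant.

What does each ring atom carry in the reactant? C8 is bonded to N4 and O7 in the ring and carries the benzene ring outside it. N4 stands between C8 and S5 and bears no further group, and S5 stands between N4 and C6 and bears none either. C6 is bonded to S5 and O7 and carries an exocyclic oxygen by a double bond. O7 bridges C6 and C8.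

What sits beyond the reacting atoms? The benzene ring holds one further substituent, meta to C8: a dimethoxymethyl group, a carbon with one hydrogen and two methoxy groups. This group and the link from the benzene ring to C8 are drawn alike on both sides of the reaction.

How many molecules come out of the one that goes in? Two. Cutting C8-O7 and S5-C6 opens the ring at two places, so it falls into two fragments: C6 with its two oxygens, and the chain of C8, N4 and S5 on the benzene ring.

What is new in these products? C8-N4 is drawn as a triple bond, N4 now bears a formal positive charge, and S5 is a terminal atom with a formal negative charge. C6-O7 rises to a double bond, and C6 now bears two double-bonded oxygens.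

Both barriers count from the reactant at its lowest located minimum, at B3LYP-D3(BJ)/def2-SVP, with geometries and harmonic frequencies of that level, as an ideal gas at 298.15 K and 1 atm; in this class one molecule passes through the saddle point. From electronic to Gibbs free energy a barrier adds three changes: zero-point energy, thermal enthalpy, and entropy times minus the temperature. The barrier goes from 33.4 kcal/mol in electronic energy to 30.2 kcal/mol in free energy: by -3.2 kcal/mol. By itself the entropy term is -1.7 kcal/mol: on one molecule's way to the saddle point, translation and nearly all rotation stay as they were. Four in five of 197 counted reactions of the class show a correction from -4.0 kcal/mol to -2.9 kcal/mol, median -3.4 kcal/mol; here it lies inside that range. Among these reactions a correction of -3.4 kcal/mol brought the electronic barrier to the one in free energy, within a margin of 0.6 kcal/mol, in at least four cases in five. 33.4 kcal/mol less 3.4 kcal/mol leaves 30.0 kcal/mol; computed: 30.2 kcal/mol; the gap, 0.2 kcal/mol, lies inside the margin. This step's electronic barrier is better taken from ωB97M-V/def2-TZVP, which on the same geometries gives 41.0 kcal/mol.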